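`O=[c:6]1[o:2][c:7](-c2ccc(-c3ccoc3)o2)[n:8][s:3]1`

A: C7 carries a furan ring that bears a second furan ring, and it sits between O2 and N8. C6 carries the exocyclic oxygen and sits between O2 and S3.

B: Draw the whole step.

A: The step as drawn is `O=[c:6]1[o:2][c:7](-c2ccc(-c3ccoc3)o2)[n:8][s:3]1>>O=[C:6]=[O:2].c1cc(-c2ccc([C:7]#[N+:8][S-:3])o2)co1`. As drawn, from left to right, this step is a loss of carbon dioxide from a 1,3,4-oxathiazol-2-one to a nitrile sulfide. The reactant has a five-membered ring. Two of its bonds break, C7-O2 and S3-C6.

B: Which of the two would go first, judging from the structures alone?

A: The forecaster reasoned that stretching C7-O2 would build nitrilium character at C7. It thought that the furan ring and the lone pair on N8 would stabilise that character. The forecaster argued that O2 would pass its extra lone-pair density into the carbonyl.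

B: And S3-C6?

A: The forecaster judged that S3-C6 would cleave only once the carbon dioxide fragment was organised. The forecaster concluded that C7-O2 would lengthen first and that S3-C6 would follow.

B: One stage, or an intermediate on the way?

A: The forecaster expected a single transition state with no intermediate on the path.

B: What about its position and its height?

A: The forecaster expected a central transition state, since both bonds would have to stretch and the carbon dioxide would have to straighten before the dipolar fragment could form. The barrier should reflect two ring bonds lost against pi bonds gained in the fragments.

B: Now the calculation. What are the conventions?

A: Unless something else is named, an energy here is an electronic energy at B3LYP-D3(BJ)/def2-SVP in the gas phase, and a barrier is counted from the minimum at the reactant end of the path. Charges are IAO charges and bond orders are Wiberg bond orders in the IAO basis.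

B: Where does the transition state lie?

A: The transition state comes at 48% of the stretch of the path in which the bonds change. The bonds to watch there are C7-O2 and S3-C6: at 48% of the stretch of the path in which the bonds change the electronic energy at B3LYP-D3(BJ)/def2-SVP in the gas phase is 34.8 kcal/mol above the minimum at the reactant end of the path, with C7-O2 at 2.04 Å (bond order 0.28), S3-C6 at 2.17 Å (0.54).

B: How high is it?

A: The calculation gives a barrier of 42.5 kcal/mol in electronic energy above the minimum at the reactant end of the path at ωB97M-V/def2-TZVP//B3LYP-D3(BJ)/def2-SVP in the gas phase. The path itself shows a barrier of 34.8 kcal/mol in electronic energy above the minimum at the reactant end of the path at B3LYP-D3(BJ)/def2-SVP in the gas phase. The blind forecast of 34.0 kcal/mol for the barrier in electronic energy above the minimum at the reactant end of the path at B3LYP-D3(BJ)/def2-SVP in the gas phase lies 0.8 kcal/mol under the calculated value and counts as a hit.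

B: Do the two bonds change together or one after the other?

A: C7-O2 reaches half of its change at 32% of the stretch of the path in which the bonds change, and S3-C6 reaches half of its change at 50% of that stretch. The blind forecast that C7-O2 would change before S3-C6 along the path holds: along the path S3-C6 lags behind C7-O2. The forecast that the transition state would be central does not hold: judged by how far the bond changes have come, the transition state is late.

B: How many stages does the path have?

A: The forecast that the path would run in one stage holds: the path runs in one stage.

B: Which atoms should I look at further along?

A: Take C7-O2 and S3-C6 once more: at 96% of the stretch of the path in which the bonds change the electronic energy at B3LYP-D3(BJ)/def2-SVP in the gas phase is 20.2 kcal/mol above the minimum at the reactant end of the path, with C7-O2 at 2.47 Å (bond order 0.02), S3-C6 at 2.65 Å (0.12). At 96% of that stretch the path is not yet at its end: the energy there lies 12.6 kcal/mol above the minimum at the product end of the path. The calculation finds a 7.6 kcal/mol reaction energy in electronic energy between the minima at the two ends of the path at B3LYP-D3(BJ)/def2-SVP in the gas phase. On the same geometries the more reliable ωB97M-V/def2-TZVP gives this step a reaction energy of +17.7 kcal/mol.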